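Start with the bonds to make and break, read by their atom labels from `CS[C:7](=[S:9])[O:1][CH2:8][CH:6](C)C>>CS[C:7]([SH:9])=[O:1].C[C:6](C)=[CH2:8]`.

The step drawn here, read from left to right, is a Chugaev elimination.

On the left stands one molecule, `CS[C:7](=[S:9])[O:1][CH2:8][CH:6](C)C`, a xanthate ester with C7 as its thiocarbonyl carbon and S9 as the sulfur double-bonded to it. The isobutyl chain is attached to O1 through C8. On the right stand two molecules. One is `CS[C:7](=[O:1])[SH:9]`, a carbonyl compound with a thiol sulfur, and the other is the alkene `[CH2:8]=[C:6](C)C`. H6-S9 is the new bond. H6-C6 breaks, and C8-O1 breaks. O1-C7 rises to a double bond, C6-C8 rises to a double bond, and C7-S9 drops to a single bond. S9, C7, O1, C8, C6 and H6 make a ring of six atoms. H6 is the single hydrogen on C6, a tertiary carbon that bears two methyl groups. C8 is a methylene carbon, and a methylthio group sits on C7.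

The class is one in which one molecule becomes two; both reaction energies are taken between the separate, relaxed molecules of the two sides, the reactant side's energy being taken off the product side's; a single level serves throughout, B3LYP-D3(BJ)/def2-SVP in the gas phase, for geometries and harmonic frequencies too; each species counts as an ideal gas at 1 atm, 298.15 K. The correction of this step is -17.9 kcal/mol: its reaction energy is 12.3 kcal/mol in electronic energy and -5.6 kcal/mol in free energy. The entropy term alone comes to -13.2 kcal/mol: two molecules move and turn freely where one did, and what was vibration is now free motion; the rest of the correction, -4.7 kcal/mol, is zero-point energy and thermal enthalpy. For the 8,144 computed steps of whatever class in which one molecule becomes two, the largest with 24 non-hydrogen atoms, around a median of -15.1 kcal/mol, four in five of the corrections lie from -17.1 kcal/mol to -13.3 kcal/mol; without a class to go by, the estimate is the electronic reaction energy less 15.1 kcal/mol, give or take 2.0 kcal/mol. That margin comes from the steps counted, most of which lose a small molecule, and does not hold for every class: many steps that split a molecule take off about 18 kcal/mol. -18.1 kcal/mol is the median correction of 152 counted steps of this one class; four in five of them lie from -19.3 kcal/mol to -17.2 kcal/mol; this step lies inside that range. On a further step of the class the estimate of the reaction energy in free energy is its electronic reaction energy less 18.1 kcal/mol, give or take 1.2 kcal/mol, as far as that range reaches from the median; the two margins come from how far the corrections scatter; the error of the level itself is in neither. On this step, by the count of molecules alone, 12.3 kcal/mol less 15.1 kcal/mol gives -2.8 kcal/mol, 2.8 kcal/mol from the computed -5.6 kcal/mol: outside the count's margin of 2.0 kcal/mol. By the class's rule the estimate is 12.3 kcal/mol less 18.1 kcal/mol, or -5.8 kcal/mol: a gap of 0.2 kcal/mol to the computed -5.6 kcal/mol, inside that rule's margin of 1.2 kcal/mol; here the class's rule comes nearer.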